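`N#Cc1ccc([N:9]=[N+:4]=[N-:2])cc1.C[C:6]#[C:5]C(F)(F)F`

Two bonds have to be made in this step, N9-C6 and N2-C5, and no bond is drawn as breaking. You can read both off the reaction as drawn: `N#Cc1ccc([N:9]=[N+:4]=[N-:2])cc1.C[C:6]#[C:5]C(F)(F)F>>C[c:6]1[n:9](-c2ccc(C#N)cc2)[n:4][n:2][c:5]1C(F)(F)F`. As drawn, from left to right, this step is a 1,3-dipolar cycloaddition of an azide to an alkyne.

Start on the left and walk along the azide. The chain runs N9, N4, N2. N9 carries the benzene ring, and that ring carries a cyano group at the position opposite N9. N4 bears the formal positive charge and N2 the formal negative charge. Now take the alkyne. C6 and C5 are joined by a triple bond, C6 carries a methyl group, and C5 carries a trifluoromethyl group.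

Next, go to the right side and find each atom again. N9 now stands in a ring, bonded to C6 and to N4, and it still carries the benzene ring. N2 is bonded to N4 and to C5. The methyl group stays on C6 and the trifluoromethyl group stays on C5. Count the atoms of the new ring in the product and you get five: three nitrogens and two carbons. So the two new bonds close the chain of three nitrogens onto the two alkyne carbons.

Now two conventions for the path. Bond orders are Wiberg bond orders in the IAO basis. Unless the sentence names something else, read every energy as electronic energy at B3LYP-D3(BJ)/def2-SVP in the gas phase and every barrier as measured from the complex of the two partners.

You have the atoms, so put your eye on the two pairs that must meet. How far apart do N9 and C6 stand on the climb, and N2 and C5? At 24% of the stretch of the path in which the bonds change, the electronic energy at B3LYP-D3(BJ)/def2-SVP in the gas phase is 20.9 kcal/mol above the complex of the two partners, with N9-C6 at 2.33 Å (bond order 0.19), N2-C5 at 2.17 Å (0.25).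

Where does the transition state lie? The transition state lies at 30% of the stretch of the path in which the bonds change.

How high is it? The calculation puts the climb at a 21.2 kcal/mol barrier in electronic energy above the complex of the two partners at B3LYP-D3(BJ)/def2-SVP in the gas phase. Beside it stands a 24.5 kcal/mol barrier in electronic energy above the complex of the two partners at ωB97M-V/def2-TZVP//B3LYP-D3(BJ)/def2-SVP in the gas phase.

How far have the two forming bonds come at that saddle point? At the transition state the two forming bonds stand, on average, at 22% of their change in bond order; under 40% counts as early and over 60% as late, so it is early; the per cent of the stretch measures something else, the place on the way.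

The path runs in one stage.

What do N9-C6 and N2-C5 look like on the other side of the barrier? At 98% of the stretch of the path in which the bonds change, the electronic energy at B3LYP-D3(BJ)/def2-SVP in the gas phase is 40.1 kcal/mol below the complex of the two partners, with N9-C6 at 1.48 Å (bond order 1.15), N2-C5 at 1.39 Å (1.25).

Remember that the point at 98% of that stretch is not the path's end: its energy stands 22.5 kcal/mol above the minimum at the product end of the path. The step as a whole has a reaction energy that comes to -62.6 kcal/mol in electronic energy between the minima at the two ends of the path at B3LYP-D3(BJ)/def2-SVP in the gas phase.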